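I start with the ring of five reacting atoms in `Fc1cccc([N:4]=[N+:8]=[N-:3])c1.C[C:1]([N+](=O)[O-])=[CH2:5]>>C[C@:1]1([N+](=O)[O-])[N:3]=[N:8][N:4](c2cccc(F)c2)[CH2:5]1`. It runs N4, N8, N3, C1, C5 and back to N4. I walk around it. N4 carries the benzene ring with the fluorine. N8 is the middle nitrogen, with the formal plus charge. N3 is the terminal nitrogen, with the formal minus charge. C1 holds the methyl group and the nitro group. C5 is a methylene end, doubly bonded to C1.

Now I read the right side. N4-C5 is a new bond. N3-C1 is a new bond. So two bonds form. C5-C1 drops to a single bond. N4-N8 drops to a single bond. C1 ends up bearing the methyl group, the nitro group, N3 and C5.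

The step drawn here, read from left to right, is a 1,3-dipolar cycloaddition of an azide to an alkene.

Three questions stand open. How high is the saddle point on the way to this ring? Does that height change when I keep the geometries and change the method? How much energy separates the two ends of the path?

I need an energy now. The level is ωB97M-V/def2-TZVP//B3LYP-D3(BJ)/def2-SVP in the gas phase and the energies are given in electronic energy, unless something else is named; a barrier is counted from the separated molecules. The saddle point of this step carries a 17.3 kcal/mol barrier in electronic energy above the separated molecules at ωB97M-V/def2-TZVP//B3LYP-D3(BJ)/def2-SVP in the gas phase.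

I take the second question next. I hold the structures fixed and swap the method. With the saddle point and the minima on both sides kept as optimised at B3LYP-D3(BJ)/def2-SVP, the barrier in electronic energy above the separated molecules in the gas phase comes to 11.9 kcal/mol at B3LYP-D3(BJ)/def2-SVP, 18.1 kcal/mol at B3LYP/6-31G(d), 10.8 kcal/mol at B3LYP-D3(BJ)/6-31G(d) and 17.3 kcal/mol at ωB97M-V/def2-TZVP.

Now I take the shifts, each against the method that produced the geometries. In electronic energy in the gas phase, the change from B3LYP-D3(BJ)/def2-SVP to B3LYP/6-31G(d)//B3LYP-D3(BJ)/def2-SVP raises the barrier, counted from the separated molecules, by 6.2 kcal/mol. Next, in electronic energy in the gas phase, the change from B3LYP-D3(BJ)/def2-SVP to B3LYP-D3(BJ)/6-31G(d)//B3LYP-D3(BJ)/def2-SVP lowers the barrier, counted from the separated molecules, by 1.1 kcal/mol.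

That leaves the third question. The path ends at the closed ring, `C[C@@]1([N+](=O)[O-])CN(c2cccc(F)c2)N=N1`.

The step shows a reaction energy of -20.0 kcal/mol in electronic energy between the minima at the two ends of the path at B3LYP-D3(BJ)/def2-SVP in the gas phase. The calculation reports a reaction energy of -24.6 kcal/mol in electronic energy between the minima at the two ends of the path at ωB97M-V/def2-TZVP//B3LYP-D3(BJ)/def2-SVP in the gas phase.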